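In `c1ccc([N-:3][N+:6]#[CH:9])cc1.C[CH:8]=[CH2:5]>>C[C@H:8]1[CH:9]=[N:6][N:3](c2ccccc2)[CH2:5]1`, a phenyl group sits on N3 and a methyl group on C8, C9 carries one hydrogen, and C5 carries two hydrogens. As drawn, from left to right, this step is a 1,3-dipolar cycloaddition of a nitrile imine to an alkene. Two molecules stand on the left. The nitrile imine `[CH:9]#[N+:6][N-:3]c1ccccc1` is built on the chain C9, N6, N3, drawn with a formal positive charge on N6 and a formal negative charge on N3, and with a triple bond between C9 and N6. The alkene `[CH2:5]=[CH:8]C` is propene: its double bond joins C8, which also holds one hydrogen, to the methylene end C5. One molecule stands on the right, `C[C@H:8]1[CH:9]=[N:6][N:3](c2ccccc2)[CH2:5]1`, a neutral five-membered ring made up of C8, C9, N6, N3 and C5. Two bonds are new in it: C9-C8 forms, and N3-C5 forms. No pair of atoms parts company. C8-C5 drops to a single bond, and C9-N6 is drawn as a double bond in the ring. Neither formal charge remains on the right. N3 now has three neighbours: the phenyl carbon, N6 and C5. C8 also has four different neighbours, namely the methyl carbon, hydrogen, C5 and C9, and the product is drawn with one configuration at that centre. The energies are electronic, in the gas phase; the geometries come from B3LYP-D3(BJ)/def2-SVP and stay the same at both levels; each reaction energy is taken between the separate, relaxed molecules of the two sides. For this step the calculation gives a reaction energy of -63.7 kcal/mol at B3LYP-D3(BJ)/def2-SVP and of -67.8 kcal/mol at ωB97M-V/def2-TZVP; the shift is -4.1 kcal/mol. In this class, with 323 steps counted, the shift has its median at -5.1 kcal/mol; -6.4 kcal/mol to -2.9 kcal/mol holds eight of ten; this step is among those counted and lies inside that span. Given a further step of the class, its reaction energy at B3LYP-D3(BJ)/def2-SVP less 5.1 kcal/mol stands for the one at ωB97M-V/def2-TZVP, usually to within 2.2 kcal/mol, that span's farthest reach from its median; what the margin covers is the shift's spread among the counted steps, not the error of either level. On this step: -63.7 kcal/mol less 5.1 kcal/mol gives -68.8 kcal/mol, against -67.8 kcal/mol at ωB97M-V/def2-TZVP, a gap of 1.0 kcal/mol, inside the margin.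

How often such an estimate holds was counted on some computed cases of the class; for further cases it may hold less often.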